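Look at the left side of this reaction, `O=C[C:3]1=[CH:4][CH2:8][S:9](=O)(=O)[CH2:5][CH:10]=[CH:6]1>>O=C/[C:3]([CH:4]=[CH2:8])=[CH:6]/[CH:10]=[CH2:5].O=[S:9]=O`: the sulfur S9 carries two oxygens and is bonded to the methylene carbons C8 and C5, and a formyl group sits on C3 of the seven-membered ring. As drawn, from left to right, this step is a cheletropic loss of sulfur dioxide from a 2,7-dihydrothiepine 1,1-dioxide to a hexa-1,3,5-triene whose middle double bond is cis along the chain. What stands next to those methylene carbons? C8 has C4 as its neighbour and C5 has C10, and each of these two neighbours belongs to one of the ring's double bonds, C4-C3 and C6-C10. Which bonds have to break? Two: C8-S9 and C5-S9, and S9 leaves with both its oxygens as sulfur dioxide. What happens to the carbon skeleton? You can follow it bond by bond. C8-C4 rises to a double bond, C10-C5 rises to a double bond, and C3-C6 rises to a double bond. C4-C3 drops to a single bond, and C6-C10 drops to a single bond. What do you have in the end? An open chain in which C8 and C5 are methylene ends, and C3 bears the formyl group. Geometries from B3LYP-D3(BJ)/def2-SVP; on them electronic energies in the gas phase, barriers from the reactant at its lowest located minimum. +1.6 kcal/mol: by so much this step's barrier moves from B3LYP/def2-SVP, 19.1 kcal/mol, to B3LYP-D3(BJ)/def2-SVP, 20.7 kcal/mol. Its class, 109 steps computed alike, has a median of +1.6 kcal/mol for that change, with eight of ten from +0.8 kcal/mol to +1.8 kcal/mol: this step lies inside that span. For a next step of this class computed alike, add the class's median to its barrier at B3LYP/def2-SVP and allow 0.8 kcal/mol either way for the barrier at B3LYP-D3(BJ)/def2-SVP: of the steps counted, eight of ten or more bear that out. On this step itself the barrier at B3LYP/def2-SVP lies 1.6 kcal/mol from the one at B3LYP-D3(BJ)/def2-SVP; the median added brings it to 20.7 kcal/mol, 0.0 kcal/mol away: within the allowance. The 109 steps counted include this step. This step's barrier is better taken from ωB97M-V/def2-TZVP, which on the same geometries gives 37.9 kcal/mol.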